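`C[CH2:9]C.O=[C:2]1CCC[NH:7]1`

Which groups sit on the reacting atoms as drawn? The first molecule is propane. Its central carbon, C9, bears two methyl groups, H9 and one further hydrogen. The second molecule is a lactam with a ring of five atoms. C2 is its carbonyl carbon, double-bonded to oxygen and single-bonded to N7 and to a methylene group; N7 bears one hydrogen and a second methylene group. The reaction is `C[CH2:9]C.O=[C:2]1CCC[NH:7]1>>C[CH:9](C)[C:2](=O)CCC[NH2:7]`. In this step, as in every member of its class, a carbon-carbon bond forms, a hydrogen-nitrogen bond forms, a carbon-hydrogen bond breaks and a carbon-nitrogen bond breaks; the members are steps that start from two molecules, all from a public data set and recomputed here. For the class it counts which bonds change and which of them share an atom, nothing else in the molecules; no member has more than 10 non-hydrogen atoms.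

Which bonds change between these atoms? On the propane side, C9-H9 breaks and C9-C2 forms. On the lactam side, C2-N7 breaks and N7-H9 forms, and the ring opens.

How are the reacting atoms joined at the saddle point? C9, C2, N7 and H9 form a ring of four atoms there, running in that order.

What is new in the product? It is an open chain. C2 is now a ketone carbon bearing an isopropyl group through C9, and N7 is a primary amine nitrogen bearing the former H9, at the end of three methylene groups.

The geometries come from B3LYP-D3(BJ)/def2-SVP; the barriers, electronic energies in the gas phase, count from the separated molecules.

+0.5 kcal/mol: by so much this step's barrier moves from M06-2X/def2-TZVP, 79.2 kcal/mol, to ωB97M-V/def2-TZVP, 79.7 kcal/mol. The 130 steps of its class computed alike show 0.0 kcal/mol in the median for that change, eight of ten between -0.9 kcal/mol and +0.5 kcal/mol: this step lies at the upper edge of that span. The class's median move is small, 0.0 kcal/mol, so it is the allowance that counts; for a next step of this class computed alike, add the class's median to its barrier at M06-2X/def2-TZVP and allow 0.9 kcal/mol either way for the barrier at ωB97M-V/def2-TZVP: of the steps counted, eight of ten or more bear that out. Taken as it is, this step's barrier at M06-2X/def2-TZVP misses the one at ωB97M-V/def2-TZVP by 0.5 kcal/mol; the sum with the median, 79.2 kcal/mol, is 0.5 kcal/mol off, within the allowance. The 130 steps counted include this step.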